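The bonds to make in `CC(C)(C)[CH:1]=[N+:5]=[N-:2].C1COC([C:4]#[CH:7])O1>>CC(C)(C)[C@H:1]1[N:5]=[N:2][CH:7]=[C:4]1C1OCCO1` are C1-C4 and N2-C7; no bond has to break outright. Which atoms are these? In `CC(C)(C)[CH:1]=[N+:5]=[N-:2]` the diazo unit runs C1, N5, N2, with the formal positive charge on N5 and the formal negative charge on N2. C1 also carries the tert-butyl group. In `C1COC([C:4]#[CH:7])O1` the triple bond joins C4 and C7, and C4 carries the dioxolane ring. What else changes from left to right? C1-N5 drops to a single bond. C4-C7 is a triple bond on the left and a double bond on the right.

The step drawn here, read from left to right, is a 1,3-dipolar cycloaddition of a diazo compound to an alkyne.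

At the saddle point the reacting atoms form a ring of five atoms. That saddle point and the minima on both sides were optimised at B3LYP-D3(BJ)/def2-SVP, and every other level you meet here is a single point on those structures. So what do you want to know? How high is the barrier at the geometry's own level, and how far does the number differ at the others? And what about the reaction energy?

Unless something else is named, barriers are counted from the complex of the two partners and given in electronic energy, in the gas phase, at B3LYP-D3(BJ)/def2-SVP. The calculation gives a 14.8 kcal/mol barrier at B3LYP-D3(BJ)/def2-SVP in the gas phase, in electronic energy, above the complex of the two partners. For the step as a whole it finds a reaction energy of -53.4 kcal/mol at B3LYP-D3(BJ)/def2-SVP in the gas phase, in electronic energy, between the minima at the two ends of the path.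

Now go through the other levels, one name at a time. Next comes a single point that yields a 16.8 kcal/mol barrier at B3LYP/6-31G(d)//B3LYP-D3(BJ)/def2-SVP in the gas phase, in electronic energy, above the complex of the two partners. Beside that barrier stands a reaction energy of -52.9 kcal/mol at B3LYP/6-31G(d)//B3LYP-D3(BJ)/def2-SVP in the gas phase, in electronic energy, between the minima at the two ends of the path. How far is this from the geometry's own level? From B3LYP-D3(BJ)/def2-SVP to B3LYP/6-31G(d)//B3LYP-D3(BJ)/def2-SVP the barrier, counted from the complex of the two partners, rises by 2.0 kcal/mol; both barriers are in electronic energy in the gas phase.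

Then take a pair of levels that differ in their basis set alone. The first of the pair returns a 13.8 kcal/mol barrier at PBE0-D3(BJ)/def2-SVP//B3LYP-D3(BJ)/def2-SVP in the gas phase, in electronic energy, above the complex of the two partners. For the step as a whole you get a reaction energy of -62.6 kcal/mol at PBE0-D3(BJ)/def2-SVP//B3LYP-D3(BJ)/def2-SVP in the gas phase, in electronic energy, between the minima at the two ends of the path. The second of the pair returns a 14.6 kcal/mol barrier at PBE0-D3(BJ)/def2-TZVP//B3LYP-D3(BJ)/def2-SVP in the gas phase, in electronic energy, above the complex of the two partners. Its entry for the whole step is a reaction energy of -59.2 kcal/mol at PBE0-D3(BJ)/def2-TZVP//B3LYP-D3(BJ)/def2-SVP in the gas phase, in electronic energy, between the minima at the two ends of the path. And measured against the geometry's own level? From B3LYP-D3(BJ)/def2-SVP to PBE0-D3(BJ)/def2-TZVP//B3LYP-D3(BJ)/def2-SVP the barrier, counted from the complex of the two partners, moves by 0.2 kcal/mol: the two values count as about the same; both barriers are in electronic energy in the gas phase.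

One level remains. Its single point yields a 16.8 kcal/mol barrier at ωB97M-V/def2-TZVP//B3LYP-D3(BJ)/def2-SVP in the gas phase, in electronic energy, above the complex of the two partners. For the step as a whole you find a reaction energy of -56.5 kcal/mol at ωB97M-V/def2-TZVP//B3LYP-D3(BJ)/def2-SVP in the gas phase, in electronic energy, between the minima at the two ends of the path. What is the distance to the geometry's own level this time? From B3LYP-D3(BJ)/def2-SVP to ωB97M-V/def2-TZVP//B3LYP-D3(BJ)/def2-SVP the barrier, counted from the complex of the two partners, rises by 2.0 kcal/mol; both barriers are in electronic energy in the gas phase.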